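Groups on and next to the reacting atoms, straight off the drawing: `CC(=O)[N-:9][N+:3](C)=[CH2:4].FC(F)(F)[C:2]#[CH:8]>>CC(=O)[N:9]1[N:3](C)[CH2:4][C:2](C(F)(F)F)=[CH:8]1`. The step drawn here, read from left to right, is a 1,3-dipolar cycloaddition of an azomethine imine to an alkyne. In `[CH2:4]=[N+:3](C)[N-:9]C(C)=O`, N9 bears the acetyl group and the formal minus charge. Its neighbour N3 bears a methyl group and the formal plus charge. C4 is a bare methylene end, double-bonded to N3. The partner `[CH:8]#[C:2]C(F)(F)F` is a terminal alkyne: the trifluoromethyl group sits on C2, and C8 carries one hydrogen. The product `CC(=O)[N:9]1[CH:8]=[C:2](C(F)(F)F)[CH2:4][N:3]1C` is one neutral molecule built on a five-membered ring. Its ring atoms are N9, N3 and C4 from the azomethine imine and the two alkyne carbons. Two bonds form, one at each end of that three-atom unit. C4-C2 is new, joining the methylene end to the carbon with the trifluoromethyl group. N9-C8 is new as well, joining the acetyl-bearing nitrogen to the alkyne carbon with the hydrogen. C4-N3 drops to a single bond. C2-C8, a triple bond in the alkyne, is a double bond in the product. The formal plus and minus charges of the azomethine imine are absent from the product. The level is B3LYP-D3(BJ)/def2-SVP in the gas phase, for geometries and harmonic frequencies too; throughout this class two molecules become one; each reaction energy is the difference between the separate, relaxed molecules of the two sides: what the product side has, less what the reactant side has; 298.15 K, every species an ideal gas at 1 atm. This step's reaction energy is -73.2 kcal/mol in electronic energy and -55.9 kcal/mol in free energy: a correction of +17.3 kcal/mol. The entropy term alone comes to +13.9 kcal/mol: the product is one molecule where two moved and turned freely, and that motion is now vibration; the remaining +3.4 kcal/mol of the correction comes from zero-point energy and thermal enthalpy. Across all classes, over 22,021 computed steps in which two molecules become one (none larger than 28 non-hydrogen atoms), +18.1 kcal/mol is the median correction, and from +16.1 kcal/mol to +19.7 kcal/mol lie four in five; for a step whose class is not counted, that gives: electronic reaction energy plus 18.1 kcal/mol, margin 2.0 kcal/mol. The margin is too narrow for some kinds of joining, though, whose correction is only about 15 kcal/mol. In this one class 137 steps are counted: median correction +18.1 kcal/mol, four fifths of them between +16.6 kcal/mol and +19.4 kcal/mol; this step's own correction lies inside that range. To estimate the reaction energy in free energy of a further step of this class, add 18.1 kcal/mol to its electronic reaction energy and allow 1.5 kcal/mol, that range's farthest reach from its median; the margins told here describe the correction's spread, not the reaction energy's accuracy. Worked on this step, the rule by the count of molecules gives -55.1 kcal/mol; computed: -55.9 kcal/mol; 0.8 kcal/mol apart, inside the count's margin of 2.0 kcal/mol. The class's rule yields -73.2 kcal/mol plus 18.1 kcal/mol, that is -55.1 kcal/mol, and leaves 0.8 kcal/mol to the computed -55.9 kcal/mol: inside the class's margin of 1.5 kcal/mol; of the two rules neither lands nearer.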